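The forecaster could see the two structures, the bonds that change and what was asked. It could see no number of the calculation: no energy, no length, no charge.

The step drawn here, read from left to right, is a transfer of two hydrogens from an amine borane to a carbonyl group.

Partner A is `[BH3-:4][NH3+:9]`, which bears H4, B4, H9 and N9, and partner B is `CCOC[CH:7]=[O:5]`, which bears O5 and C7. In partner A, H4 is bonded to B4, H9 is bonded to N9, and B4 is joined to N9. In partner B, C7 and O5 make up the carbonyl group, and an ethoxymethyl group stands on C7. Two bonds form, H4-C7 and H9-O5. Two break, B4-H4 and H9-N9.

What should the climb cost? The forecaster pictured boron handing a hydride to C7 while nitrogen handed a proton to O5. It reasoned that the polarity of the donor would suit the carbonyl group, so that the two transfers would reinforce each other. The forecaster thought the ethoxymethyl group would make C7 somewhat more electrophilic. It reasoned that bringing two molecules into one tight arrangement would cost entropy, and that the free-energy barrier would stand above the electronic one.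

What should the transition state look like? The forecaster expected B4-H4 to be clearly stretched and still unbroken. It expected H4 to stand some distance short of C7. The forecaster thought the proton would trail the hydride. It concluded that the two would balance and that the transition state would be central.

What does the calculation locate? It has a transition state with a single imaginary frequency of 652i cm-1, and the path runs in one stage.

How high is the barrier? Barriers are counted from the separated molecules; unless something else is named they are given in free energy (low modes after Grimme, 1 atm), in the gas phase, at ωB97M-V/def2-TZVP//B3LYP-D3(BJ)/def2-SVP. For this step the calculation gives a barrier of 16.6 kcal/mol in free energy (low modes after Grimme, 1 atm) above the separated molecules at ωB97M-V/def2-TZVP//B3LYP-D3(BJ)/def2-SVP in the gas phase. The blind forecast of 24.0 kcal/mol for the barrier in free energy (low modes after Grimme, 1 atm) above the separated molecules at ωB97M-V/def2-TZVP//B3LYP-D3(BJ)/def2-SVP in the gas phase came out 7.4 kcal/mol too high.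

What does it take to bend the two molecules into that geometry? The electronic distortion energy of partner B at B3LYP-D3(BJ)/def2-SVP in the gas phase, 13.5 kcal/mol, is smaller than that of partner A, 17.2 kcal/mol. Next comes an electronic interaction energy of -32.4 kcal/mol between the two distorted partners at the transition state at B3LYP-D3(BJ)/def2-SVP in the gas phase. Which pairing of frontier orbitals has the narrower gap? The gap from the HOMO of partner A to the LUMO of partner B at B3LYP-D3(BJ)/def2-SVP, 6.3 eV, is smaller than the gap from the HOMO of partner B to the LUMO of partner A at B3LYP-D3(BJ)/def2-SVP, 7.0 eV. And where does the step end, once the products stand apart? For the step as a whole the calculation reports a reaction energy of -24.5 kcal/mol in free energy (low modes after Grimme, 1 atm) between the separate, relaxed molecules of the two sides at ωB97M-V/def2-TZVP//B3LYP-D3(BJ)/def2-SVP in the gas phase.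

Where does H4 stand at the transition state? For the bond it leaves, the structures have B4-H4 measuring 1.23 Å at the reactant end of the path and B4-H4 measuring 1.35 Å at the transition state. The forecast of 1.37 Å for B4-H4 came out 0.02 Å too long, which counts as a hit. On the carbon side, the path has H4-C7 measuring 1.11 Å at the product end of the path and H4-C7 measuring 1.42 Å at the transition state. The forecast of 1.48 Å for H4-C7 came out 0.06 Å too long, which counts as a hit.

And H9? On the nitrogen side the path shows H9-N9 measuring 1.03 Å at the reactant end of the path and H9-N9 measuring 1.14 Å at the transition state. On the oxygen side stand H9-O5 measuring 1.38 Å and H9-O5 measuring 0.97 Å at the product end of the path.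

What happens to the charges on boron and on the carbonyl carbon? Charges are IAO charges and bond orders are Wiberg bond orders in the IAO basis, at B3LYP-D3(BJ)/def2-SVP. The structures show B4 with a charge of -0.35 e at the reactant end of the path and B4 with a charge of -0.18 e at the transition state. The carbonyl carbon appears as C7 with a charge of 0.28 e at the reactant end of the path and C7 with a charge of 0.18 e at the transition state.

What of the two bonds that neither form nor break? The transition state has a bond order of 1.40 for C7-O5 and a bond order of 0.90 for B4-N9.

How far has each of the four other bonds come? B4-H4 stands at 44% of its change in bond order, and H4-C7 stands at 41% of its change in bond order. For the hydrogen on nitrogen, H9-N9 stands at 28% of its change in bond order, and H9-O5 stands at 29% of its change in bond order. The four forming and breaking bonds have made 35% of their change in bond order on average. The blind forecast that the transition state would be central does not hold: the saddle point is early.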